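Student: Acetic acid and the enol of acetaldehyde can close a four-atom ring of reacting atoms in three ways; what sets the three apart, and how high is each barrier?

Tutor: Look at the drawn structures. The acid is `C[C:9](O)=[O:4]`. Its carbon C9 carries a methyl group, a hydroxyl group and the doubly bonded oxygen O4. The enol is `O[CH:3]=[CH2:7]`. Its carbon C3 carries a hydroxyl group, and C7 is a bare methylene end.

Channel 2 gives `C[C@@:9]1(O)[O:4][CH2:7][C@H:3]1O`. Here C9-C3 forms and O4-C7 forms, so a ring of three carbons and one oxygen closes. Channel 3 gives the open chain `C[C:9](=O)[C@@H:3](O)[CH2:7][OH:1]`. The hydroxyl oxygen of the acid, labelled O1 in `C[C:9](=O)[OH:1]`, takes part there: C9-C3 forms, O1-C7 forms and C9-O1 breaks. Channel 1 gives `C[C:9]1(O)[CH2:7][CH:3](O)[O:4]1`. The pairing is turned round: C9-C7 forms and O4-C3 forms.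

What would one expect from the structures alone? The forecaster reasoned that the hydroxyl group of the enol should push electron density onto C7 and let C3 bear positive character. It reasoned that C9 should be the electrophilic site of the acid and O4 the nucleophilic one. Channel 1 pairs these ends as the forecaster thought they should go, and it expected the smallest barrier there. Channel 2 inverts the pairing in the forecaster's view, and its barrier should then stand above that of channel 1. Channel 3 was expected to have the largest barrier, since the forecaster thought that it adds a breaking bond and a migrating hydroxyl group to the same inverted pairing.

Now the saddle points. A word on terms: by bond order is meant the Wiberg bond order in the IAO basis, by charge the IAO charge, at B3LYP-D3(BJ)/def2-SVP on the data set's geometries. For channel 2 the calculation gives this much change: C9-C3 stands at 41% of its change in bond order at the transition state of channel 2, and O4-C7 stands at 40% of its change in bond order. The charges there are -0.11 e on C3 and -0.07 e on C7. For channel 3, C9-C3 stands at 50% of its change in bond order at the transition state of channel 3, O1-C7 stands at 39% of its change in bond order, and C9-O1 stands at 47% of its change in bond order. For channel 1, C9-C7 stands at 57% of its change in bond order at the transition state of channel 1, and O4-C3 stands at 26% of its change in bond order. On these two bonds: at the transition state of channel 1, C9-C7 is further along than O4-C3. The calculation puts -0.42 e on C7 at the transition state of channel 1 and 0.28 e on C3. On where the saddle points lie: the transition state is central in all three channels.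

For the energies, barriers are counted from the separate reactants, each as the data set optimised it on its own; unless something else is named they are given in electronic energy, in the gas phase, at B3LYP-D3/TZVP. The energies are the RGD1 data set's own, at B3LYP-D3/TZVP; the set assigned each saddle point to its reaction with a trained classifier and reports no path followed from any of them at a DFT level; bond orders and charges are ours, at B3LYP-D3(BJ)/def2-SVP on the data set's geometries. On the three barriers, the blind forecast that the barriers would rise in the order channel 1, channel 2 and channel 3 does not hold: in rising order of the barrier in electronic energy at B3LYP-D3/TZVP in the gas phase (above the separate reactants, each as the data set optimised it on its own): channel 1, 43.5 kcal/mol; channel 3, 56.0 kcal/mol; channel 2, 63.4 kcal/mol. Between two of them the calculation finds that the barrier in electronic energy at B3LYP-D3/TZVP in the gas phase (above the separate reactants, each as the data set optimised it on its own) of channel 3 lies 12.5 kcal/mol above that of channel 1. No winner is named among these channels: the data set holds further channels from this reactant that are not told here.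

Does the reaction energy go along with the barrier here? Among the three channels, in two of the three pairs that differ in both, the lower barrier in electronic energy at B3LYP-D3/TZVP in the gas phase goes with the lower reaction energy, in the other one with the higher: the two do not go one way together.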